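Look at two starting structures: `N[C:12](=[N+:8]=[CH-:10])[CH2:5]N` for the first reaction and `N#C[c:1]1[n:11][n:3][nH:13][cH:14]1` for the second reaction.

Take the first reaction's molecule. It is an open chain. C12 sits in the middle and bears an amino group. On one side C12 is drawn with a double bond to N8, which carries a positive formal charge, and N8 is drawn with a double bond to C10, a carbon with one hydrogen and a negative formal charge. On the other side C12 is joined by a single bond to C5, and C5 bears another amino group and two hydrogens, one of them H5. What happens to it? You get `N/[C:12]([N:8]=[CH2:10])=[CH:5]/N`. H5 leaves one end of the chain and arrives at the other: C5-H5 breaks and C10-H5 forms. C12-C5 rises to a double bond, and C12-N8 drops to a single bond. What is there at the end that was absent at the start? A methylene end at C10, doubly bonded to N8, and a carbon-carbon double bond with an amino group on each of its carbons. Both formal charges are gone. The atoms are the same; one hydrogen has a new place.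

Now the second reaction's molecule. It is a ring of five atoms, three nitrogens in a row and two carbons, a triazole. Walk round it with the labels: C1, then N11, N3, N13 and C14, and back to C1. C1 bears a cyano group, N13 bears a hydrogen, C14 bears a hydrogen. What does it turn into? `[H]/[N:13]=[CH:14]/[C-:1](C#N)[N+:11]#[N:3]`. Which bond goes? N13-N3 breaks, and with that the ring is open. No bond forms here. In the chain that is left, N13 keeps its hydrogen and is drawn with a double bond to C14; C14 is joined by a single bond to C1; C1 keeps its cyano group and carries a negative formal charge; N11, attached to C1, carries a positive formal charge and is drawn with a triple bond to N3, the chain's end. What is new? An imine end and a diazo group, with a pair of formal charges that the ring did not show.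

Put the two drawings side by side. Where are they alike? Each starts from one molecule made of carbon, nitrogen and hydrogen only, each ends in one open chain, and each reaction has, on one of its sides, a pair of opposite formal charges on a carbon and a nitrogen. Where are they unlike? In the first reaction the charges stand in the starting structure and vanish; in the second reaction they appear in the product. The first reaction keeps a chain a chain and moves an atom along it; the second reaction opens a ring and moves no atom to a new partner. The first reaction has amino groups, the second reaction a cyano group. The count of bonds also differs: one forms and one breaks in the first reaction, one breaks and none forms in the second reaction.

For what comes next, keep one point from the drawings in view: one or more of the bonds that form or break in the first reaction end at a hydrogen atom, in the second reaction none does; both start from one molecule and end as one. The two differ in much else, and you have just seen where.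

How high is each barrier, and what happens to it on the way from electronic energy to free energy? You need a convention before any energy. The level is ωB97M-V/def2-TZVP on geometries from B3LYP-D3(BJ)/def2-SVP in the gas phase throughout; each barrier is counted from the minimum at the reactant end of the path. The frequencies at B3LYP-D3(BJ)/def2-SVP give the zero-point and thermal terms; the temperature is 298.15 K. From electronic energy to free energy, the first reaction's barrier in kcal/mol reads 26.8, 24.0 (zero-point energy added), 23.6 (enthalpy), 24.7 (free energy, harmonic, 1 atm), 24.5 (free energy, low modes after Grimme, 1 M). The second reaction's barrier in kcal/mol: electronic energy 30.9; with zero-point energy 28.6; enthalpy 28.8; free energy (harmonic, 1 atm) 28.2; free energy (low modes after Grimme, 1 M) 28.2.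

Go through the steps one at a time. What does the zero-point energy do? In the calculation, zero-point energy shifts the first reaction's barrier by -2.8 kcal/mol and the second reaction's by -2.3 kcal/mol; 0.5 kcal/mol lies between the two steps, and the lower one is the first reaction's. And the step from enthalpy to free energy? Here from enthalpy to free energy (harmonic, 1 atm) the first reaction's barrier shifts by +1.1 kcal/mol and the second reaction's by -0.6 kcal/mol; 1.7 kcal/mol lies between the two steps, and the higher one is the first reaction's. Is either zero-point step unusual among reactions of its own kind? Set against many other computed reactions, the first reaction's zero-point step, -2.8 kcal/mol, lies between the first and the last tenth of the 2,900 computed reactions from one molecule with a hydrogen among the atoms whose bonds form or break: median -3.7 kcal/mol, first and last tenth -5.5 kcal/mol and -2.6 kcal/mol. For the other molecule, -2.3 kcal/mol is the second reaction's zero-point step; the 4,051 computed reactions from one molecule with no hydrogen among the atoms whose bonds form or break have a median of -1.8 kcal/mol, with the first tenth at -3.3 kcal/mol and the last at -0.8 kcal/mol: it lies between the two tenths. What about the standard state? From 1 atm to 1 M neither free-energy barrier moves: in each reaction one species becomes one saddle point. Where does that leave the two barriers relative to each other? Between the two reactions, counted as the first reaction's barrier less the second's, the gap is -4.1 kcal/mol in electronic energy and -3.7 kcal/mol in free energy (low modes after Grimme, 1 M): it has moved by less than 1.0 kcal/mol. One question is left: how common is this pair's ordering of zero-point steps? In this pair the zero-point step is the lower where a hydrogen is among the atoms whose bonds form or break, as in 81 of 100 pairs of this kind.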